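`Clc1c(-n2c3cc([cH:2][c:6](-[c:4]4[cH:5]cc(c[c:9]4[Cl:7])F)[c:8]3[cH:1]cc2=O)C2CC(NC(C)(C=2)C)(C)C)c(ccc1)Cl`

On both sides of the step the molecule keeps every ring and every substituent where the drawing puts them: a fused bicycle of a benzene ring and a six-membered lactam ring, a dichlorophenyl group on the nitrogen of that lactam, a methyl-laden six-membered ring containing nitrogen on the benzene ring, and a chlorofluorophenyl ring on C6.

`Clc1c(-n2c3cc([cH:2][c:6](-[c:4]4[cH:5]cc(c[c:9]4[Cl:7])F)[c:8]3[cH:1]cc2=O)C2CC(NC(C)(C=2)C)(C)C)c(ccc1)Cl`

The moving part is the bond C4-C6, which links C6 of the bicycle to C4 of the halogenated phenyl ring. No bond forms or breaks: this is a rotation about the bond linking two aromatic rings, through the plane. Reading the drawing outward from that bond gives the four atoms that matter. Around C4-C6, C9 bears a chlorine, C5 bears a hydrogen, C8 belongs to a fused ring and C2 bears a hydrogen. The neighbours on each side pair off as the rings pass. At the saddle point C9 faces C2 and C5 faces C8. A second flat form, C9 beside C8, was left out. All the figures below have a single origin. The neural network potential OrbMol v2 provided both geometries and energies.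

The forecaster read C6 as the counterpart of the first position of naphthalene, with the small H2 on the C2 side and the peri hydrogen H1 leaning into the bay on the C8 side. It judged the fluorine and the distant ring groups to be of little account for this rotation, beyond a slight buttressing of H2. At the start it pictured the rings as almost perpendicular, the peri hydrogen supplying much of the twist and the ortho chlorine adding to it. It took the drawn flat form as the easier of the available passages, with the chlorine sliding past H2 while H5 met H1, and it priced each contact from simple biaryls and phenylnaphthalenes. It saw that both contacts fell at once across the same bond, and that simple tilting could not relieve them. It then trimmed the sum, reckoning that the bond would stretch, the outer angles splay and the rings pucker, while lost conjugation counted for little. On that basis it committed to a figure somewhat under the plain sum of the contacts.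

How far does the rotation travel? The twist about C4-C6 passes from about 70° through 11° in the transition state to about 80°. The forecast of 75° for the twist at the start was about 5° too wide. The torsion C9-C4-C6-C8 is 166° in the transition state. What do the contacts look like at the crossing? Where C9 passes C2, the nearest approach is Cl7···H2 at 2.29 Å. Where C5 passes C8, H5···H1 closes to 1.69 Å at the transition state. How does the skeleton respond? C4-C6 is 1.51 Å at the saddle, against 1.49 Å in the first minimum and 1.49 Å in the second minimum. The angle C4-C6-C8 is 120° in the first minimum, 125° in the transition state and 120° in the second minimum.

Now for the energies. The measure is gas-phase electronic energy, from the first minimum, where nothing else is named. The passage demands a climb of 23.3 kcal/mol in electronic energy to the saddle point. A single initial conformer underlies the barrier. Corrected for heat and motion, the same passage has a barrier of 25.0 kcal/mol in free energy at 298 K, low modes treated after Grimme. The guess of 16.0 kcal/mol for the barrier in electronic energy came out 7.3 kcal/mol too low. These figures inherit their accuracy from one reference. The potential imitates ωB97M-V with def2-TZVPD. One comparison remains. The end lies at 0.1 kcal/mol in electronic energy against the start, which counts as level. In free energy at 298 K, end minus start is -0.4 kcal/mol.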